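Question: which bonds change in the step `O=[C:7]1CO[C@@H:6]1[CH3:5]>>O=[CH:7]CO[CH:6]=[CH2:5]`, and what barrier does the step carry? On C7 sits the ketone oxygen; C6, the neighbouring ring carbon, bears the ring oxygen, one hydrogen and the methyl carbon C5, and H5 is one of the three hydrogens of that methyl group. A carbon-hydrogen bond forms, a carbon-carbon bond breaks, a carbon-hydrogen bond breaks and a carbon-carbon single bond becomes a double bond: this pattern the step shares with the other members of its class, steps that start from one molecule, all from two public data sets, all recomputed alike. The class takes in which changing bonds share an atom and leaves out all else in a structure; in size the members go up to 10 non-hydrogen atoms. The reactant `[CH3:5][C@H:6]1OC[C:7]1=O` is a ketone in a four-membered ring of three carbons and one oxygen. The other ring neighbour of C7 is a methylene carbon, which is bonded to the ring oxygen. Three carbons and one hydrogen carry the changes: C5, C6, C7 and H5. C5-H5 breaks and C7-H5 forms in the same step, which carries H5 from the methyl carbon to the ketone carbon. C6-C7 breaks, and the drawn ring opens there. C5-C6 rises to a double bond. At the saddle point C5, C6, C7 and H5 form a ring of four atoms. New in the product `[CH2:5]=[CH:6]OC[CH:7]=O` are an aldehyde at C7, which now bears the former H5, and a vinyl group of C6 and C5 on the ether oxygen. The geometries come from B3LYP-D3(BJ)/def2-SVP; the barriers, electronic energies in the gas phase, count from the minimum at the reactant end of the path. Between M06-2X/def2-TZVP and ωB97M-V/def2-TZVP this step's barrier moves by +1.6 kcal/mol: from 80.0 kcal/mol to 81.6 kcal/mol. In its class, 309 steps computed alike, the same change comes to +0.2 kcal/mol in the median and to between -1.6 kcal/mol and +1.3 kcal/mol in eight of ten: this step lies over the upper end of that span. The class's median move is small, +0.2 kcal/mol, so it is the allowance that counts; for a next step computed alike expect the barrier at ωB97M-V/def2-TZVP within 1.8 kcal/mol of its barrier at M06-2X/def2-TZVP plus the class's median: it held in eight of ten or more of these steps. This step's own barriers, 80.0 kcal/mol at M06-2X/def2-TZVP and 81.6 kcal/mol at ωB97M-V/def2-TZVP, differ by 1.6 kcal/mol; the class's median added gives a sum of 80.2 kcal/mol, 1.4 kcal/mol away: within the allowance; the allowance is the greater distance from the median to an end of the span, so a step past the end nearer the median may still lie within it. This step belongs to the 309 steps counted.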